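`[Cu:2]<-1(<-[C:4](COCn2cnc3c(Sc4c(ncn4C)[N+]([O-])=O)ncnc32)#[CH:5]1)(<-[P:3](C(C)(C)C)(C(C)(C)C)C)[B:1]1OCCO1`

Let us start with what stays put: Cu2 keeps its phosphine through P3 and stays on C4, B1 keeps its dioxaborolane ring, and C4 keeps the ether arm that ends in a purine with a sulfur-linked nitroimidazole. On the board we have a copper alkyne complex turning into a copper vinyl complex that carries the boryl group on its end carbon: `[Cu:2]<-1(<-[C:4](COCn2cnc3c(Sc4c(ncn4C)[N+]([O-])=O)ncnc32)#[CH:5]1)(<-[P:3](C(C)(C)C)(C(C)(C)C)C)[B:1]1OCCO1>>[Cu:2](<-[P:3](C)(C(C)(C)C)C(C)(C)C)/[C:4](COCn1c2ncnc(c2nc1)Sc1c([N+](=O)[O-])ncn1C)=[CH:5]\[B:1]1OCCO1`. What happens here is the shift of a boryl group from copper to the end carbon of a bound alkyne. The ligands of Cu2 at the start include di-tert-butylmethylphosphine and a boryl group. This is one step of the cycle, from a complex treated as already formed. By the drawing, C5-B1 forms, and Cu2-B1 and Cu2-C5 break. Both energies and geometries come from OrbMol v2, a neural network potential; OrbMol v2 was fitted to ωB97M-V/def2-TZVPD, and a small network trained at that level on similar steps corrected energies and geometries alike. All three points were treated as singlets.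

The forecaster saw the structures, the type of step, the method and a remark on the start, and no number. The forecaster reasoned that the boryl group on Cu2 was a strong donor, yet B1 kept an empty orbital that the ring oxygens only partly filled, and it judged that this unhindered boron could tilt toward the bound alkyne and accept density from its pi system, which pointed to an early saddle point. It picked C5, carrying only hydrogen, as the easy site for boron, and expected C4, with the ether-linked heteroaryl arm, to stay on copper. It judged that arm too remote to add much strain, though it reasoned that the arm's oxygen helped polarise the alkyne slightly. It reasoned that the phosphine kept copper electron-rich and expected it to swing toward a nearly linear arrangement as the triangle collapsed, with its size hindering the reacting unit little. It expected a modest barrier, as the starting pi complex was only weakly stabilised and the empty orbital on boron assisted the shift. It reasoned that trading a weak copper-boron bond and an alkyne pi bond for a strong carbon-boron bond and a copper-vinyl bond made the step strongly downhill. It expected Cu2-B1 to stretch only modestly at the early saddle point.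

Now we put the calculation on the board. Gas-phase electronic energy is meant, measured from the starting minimum. For this step we write down a barrier that comes to 1.0 kcal/mol. One initial conformer underlies the barrier. Counted from the start, the final form is 43.3 kcal/mol lower, and the same profile carries a barrier of 44.3 kcal/mol for the way back. The electronic energies hold no zero-point energy. In one direction, forward or back, the barrier is near the method's error. The guess of 10.0 kcal/mol for the barrier was 9.0 kcal/mol too high. The guess for the end minus the start, -32.0 kcal/mol, proved 11.3 kcal/mol too high.

We follow the reacting atoms next, starting from the copper-boron link. Cu2-B1 moves from 2.01 Å at the start to 2.02 Å at the saddle. The guess of 2.12 Å for Cu2-B1 in the transition structure lay 0.10 Å too long. Then we chalk up the copper-carbon links. At the start Cu2-C5 is 1.90 Å, at the saddle point 1.89 Å, at the end 2.87 Å. Cu2-C4 comes to 1.97 Å at the saddle point, against 1.98 Å at the start and 1.94 Å at the end. We add the phosphine link to the board as well. Cu2-P3 is 2.20 Å at the transition state, against 2.22 Å at the start and 2.23 Å at the end. Then we read the alkyne carbons themselves. At the transition state C4-C5 comes to 1.29 Å; it is 1.27 Å at the start and 1.35 Å at the end. How far does the boryl group sit from its new carbon once the shift is over? C5-B1 is 1.53 Å at the end. The saddle-point length of C5-B1 is left out, as the method fixes it less well. The direction of addition was set by the drawing and not chosen by the calculation, and the direction that puts Cu2 on C5 is not part of this account. No other reactive group of the molecule was tried.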